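`C=[C:4]1[C:1](=O)[NH:5][CH2:9]1`

Notes to self on a ring-opening step. The ring of atoms in which the bonds change is C1, C4, C9 and N5, and at the saddle point the reacting atoms form a ring of four atoms. The full step is `C=[C:4]1[C:1](=O)[NH:5][CH2:9]1>>C=[C:4]=[CH2:9].O=[C:1]=[NH:5]`.

Reading the reactant `C=[C:4]1[C:1](=O)[NH:5][CH2:9]1` as drawn: C1 is the carbonyl carbon and is bonded to N5 and to C4. C4 carries the exocyclic methylene group and is also bonded to C9. C9 is the ring methylene, bonded back to N5. On the product side there are two fragments, `C=[C:4]=[CH2:9]` and `[NH:5]=[C:1]=O`. To get there, C1-C4 breaks and C9-N5 breaks. What stays inside each fragment changes too. C9-C4 rises to a double bond, and N5-C1 rises to a double bond. So this is a four-membered ring cut across into two cumulated pieces, with two bonds broken and no bond formed.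

The saddle point and the minima on either side of it were optimised at B3LYP-D3(BJ)/def2-SVP in the gas phase. Every other level below is a single point on those geometries.

Questions I want answered here. How high is the barrier of this step? By how much does the number differ when the level is changed while the structures stay put? What does the dispersion term do?

Convention before anything else: energies are given in electronic energy at B3LYP-D3(BJ)/def2-SVP in the gas phase, unless something else is named, and a barrier is counted from the minimum at the reactant end of the path.

Shifts come before the absolute values, starting with the dispersion term. For this step, at B3LYP-D3(BJ)/def2-SVP, in electronic energy, the D3(BJ) dispersion term moves the barrier, counted from the minimum at the reactant end of the path, by 0.6 kcal/mol, which counts as about the same. Next in my order of levels comes the other functional with the triple-zeta basis set: in electronic energy in the gas phase, the change from B3LYP-D3(BJ)/def2-SVP to M06-2X/def2-TZVP//B3LYP-D3(BJ)/def2-SVP raises the barrier, counted from the minimum at the reactant end of the path, by 2.2 kcal/mol. For the remaining level, in electronic energy in the gas phase, the change from B3LYP-D3(BJ)/def2-SVP to ωB97M-V/def2-TZVP//B3LYP-D3(BJ)/def2-SVP raises the barrier, counted from the minimum at the reactant end of the path, by 2.6 kcal/mol.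

Now the barriers themselves, all four levels side by side: with the saddle point and the minima on both sides kept as optimised at B3LYP-D3(BJ)/def2-SVP, the barrier in electronic energy above the minimum at the reactant end of the path in the gas phase comes to 62.0 kcal/mol at B3LYP-D3(BJ)/def2-SVP, 62.6 kcal/mol at B3LYP/def2-SVP, 64.2 kcal/mol at M06-2X/def2-TZVP and 64.6 kcal/mol at ωB97M-V/def2-TZVP.

Reaction energies get their own paragraph, in the same order of levels. Where does the product end of the path lie relative to the reactant end? The calculation finds a reaction energy in electronic energy between the minima at the two ends of the path at B3LYP-D3(BJ)/def2-SVP in the gas phase that comes to 18.9 kcal/mol. With the dispersion term left out there is a reaction energy in electronic energy between the minima at the two ends of the path at B3LYP/def2-SVP//B3LYP-D3(BJ)/def2-SVP in the gas phase that comes to 17.4 kcal/mol. The third level in my order has a reaction energy in electronic energy between the minima at the two ends of the path at M06-2X/def2-TZVP//B3LYP-D3(BJ)/def2-SVP in the gas phase that comes to 15.7 kcal/mol. The fourth entry is a reaction energy in electronic energy between the minima at the two ends of the path at ωB97M-V/def2-TZVP//B3LYP-D3(BJ)/def2-SVP in the gas phase that comes to 17.5 kcal/mol.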